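`C[CH2:4][OH:1].FC(F)[C:6](C1CC1)=[O:8]>>C[CH:4]=[O:1].FC(F)[C@H:6](C1CC1)[OH:8]`

`C[CH2:4][OH:1].C1CC1[C:6](C1CC1)=[O:8]>>C[CH:4]=[O:1].C1CC1[CH:6](C1CC1)[OH:8]`

The two reactions drawn here belong to one class: read from left to right, each is an uncatalysed transfer of two hydrogens from an alcohol to a carbonyl group.

Both reactions share one alcohol, ethanol, and one carbonyl carbon, C6, which carries a cyclopropyl ring in each ketone. In ethanol, C4 bears the hydroxyl group, the methyl group and H4, and the hydroxyl oxygen O1 holds H1. In each ketone, C6 is double-bonded to O8. Two bonds form and two break, and they are the same ones in the difluoromethyl member and the cyclopropyl member. H4 passes from C4 to C6: H4-C4 breaks and H4-C6 forms. H1 passes from O1 to O8: O1-H1 breaks and H1-O8 forms. C4-O1 rises to a double bond, and C6-O8 drops to a single bond. The one group that changes is the second substituent on C6. It stands directly on an atom that gains a bond. The difluoromethyl member carries a difluoromethyl group there, in cyclopropyl difluoromethyl ketone; the cyclopropyl member carries a second cyclopropyl ring, in dicyclopropyl ketone. Ethanol becomes acetaldehyde in both reactions. Each ketone becomes a secondary alcohol in which C6 bears the former H4 and the hydroxyl oxygen O8 holds the former H1. The alcohol of the cyclopropyl member is dicyclopropylmethanol; in the alcohol of the difluoromethyl member, C6 bears four different groups and is drawn as one enantiomer.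

Either member's barrier starts from the separated molecules; which barrier is the lower is said only for gaps over 1.0 kcal/mol; the numbers compared are electronic energies at B3LYP-D3(BJ)/def2-SVP; the geometries come from the gas phase for both media. The barriers in the gas phase are 18.6 kcal/mol for the difluoromethyl member and 22.9 kcal/mol for the cyclopropyl member; the difluoromethyl member's is the lower by 4.3 kcal/mol. The difluoromethyl member comes to a barrier of 20.5 kcal/mol in a conductor-like polarizable continuum model of acetonitrile, the cyclopropyl member to one of 25.6 kcal/mol: the difluoromethyl member has the lower barrier, by 5.1 kcal/mol. The difluoromethyl member's barrier moves by +1.9 kcal/mol from the gas phase to the conductor-like model of acetonitrile, the cyclopropyl member's by +2.7 kcal/mol; taken as the cyclopropyl member's barrier less the difluoromethyl member's, the gap is +4.3 kcal/mol in the gas phase and +5.1 kcal/mol in the conductor-like model of acetonitrile, a move of 0.8 kcal/mol. Taking the counted pairs of the class together, 250 pairs of 226 reactions, a barrier's move has a median size of 2.4 kcal/mol, a gap's move one of 0.4 kcal/mol, and eight of ten gaps move by no more than 0.9 kcal/mol; among the 136 pairs with a called gap in the gas phase the order is the same in the conductor-like model of acetonitrile for 111, the other way round for none and too close to call for 25; this pair is one of those counted. If a further pair of this class is in question, the gap in the gas phase carries over to the conductor-like model of acetonitrile as it is, within 0.9 kcal/mol in eight cases of ten; a single barrier is another matter: its median move, 2.4 kcal/mol, is at least twice the gap's, 0.4 kcal/mol; none of these numbers says how accurate the continuum model is. For this pair the gap's move is 0.8 kcal/mol: within the 0.9 kcal/mol that covers eight cases of ten; the pair's order holds: the difluoromethyl member has the lower barrier in the gas phase and in the conductor-like model of acetonitrile.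

How often such an estimate holds was counted on some computed cases of the class; for further cases it may hold less often.

B3LYP-D3(BJ)/def2-SVP puts the gas-phase barriers too low: on the same geometries ωB97M-V/def2-TZVP gives 27.9 kcal/mol for the difluoromethyl member and 31.7 kcal/mol for the cyclopropyl member.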